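In `C[C@@H:3]1/[C:9](=N/O)[CH2:7][NH:2]1>>C[CH:3]=[C:9]=NO.[NH:2]=[CH2:7]`, C7-C9 and C3-N2 have to break, and C3-C9 and N2-C7 have to rise to double bonds. The steps classed with this one are steps that start from one molecule, taken from two public data sets and computed anew; they share one pattern of bonds with it: a carbon-carbon bond breaks, a carbon-nitrogen bond breaks, a carbon-carbon single bond becomes a double bond and a carbon-nitrogen single bond becomes a double bond. Of a structure only the changing bonds, and which of them have an atom in common, decide on membership; 9 non-hydrogen atoms is the largest member's size.

The reactant `C[C@@H:3]1/[C:9](=N/O)[CH2:7][NH:2]1` is an azetidine, a ring of four atoms running C3, C9, C7, N2. C3 carries a methyl group and one hydrogen and is a stereocentre as drawn. C9 is the carbon of an oxime: an exocyclic double bond joins it to a nitrogen that bears a hydroxyl group. C7 is a methylene group, and N2 carries one hydrogen. C7-C9 and C3-N2 lie opposite each other in the ring and share no atom, and both break in the same step. The ring opens into two molecules, one holding C3 and C9, the other N2 and C7. At the saddle point the reacting atoms form a ring of four atoms. One product, `C[CH:3]=[C:9]=NO`, is new in its C3-C9 double bond, which shares C9 with the double bond to the oxime nitrogen, giving a ketenimine with a hydroxyl group on nitrogen. C3 now bears the methyl group and one hydrogen as a doubly bonded carbon, and C9 bears two double bonds. The other product, methanimine `[NH:2]=[CH2:7]`, is new in its N2-C7 double bond, with two hydrogens on C7 and one on N2.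

Measured from the minimum at the reactant end of the path, the two barriers share one level, B3LYP-D3(BJ)/def2-SVP, which also gave geometries and harmonic frequencies; the gas counts as ideal, 1 atm, 298.15 K; in this class one molecule passes through the saddle point. The Gibbs free energy of activation is the electronic barrier plus the changes in zero-point energy and thermal enthalpy, plus the entropy term, which is minus the temperature times the change in entropy. This step's barrier: 64.7 kcal/mol in electronic energy, 60.5 kcal/mol in free energy; the correction is -4.2 kcal/mol. The entropy term alone comes to -1.1 kcal/mol: a single molecule keeps its translation and nearly all its rotation on the way to the saddle point. 77 steps of the class are counted: their median correction is -3.5 kcal/mol, and four of five run from -4.7 kcal/mol to -2.2 kcal/mol; this step's correction lies inside that range. To estimate a further step of this class, take 3.5 kcal/mol off its electronic barrier and expect to be within 1.3 kcal/mol, as for at least four in five counted steps. The rule's answer for this step is 61.2 kcal/mol, the calculated barrier 60.5 kcal/mol; they part by 0.7 kcal/mol: inside the margin.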